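On the left of `CC(C)C/[CH:5]=[CH:4]/[O:8][CH2:6]/[CH:3]=[CH:7]\C>>CC(C)C[C@H:5]([C@@H:7](C)[CH:3]=[CH2:6])[CH:4]=[O:8]` stands an open-chain ether whose oxygen, O8, carries two unsaturated carbon chains. On one side O8 is bonded to the alkene carbon C4, whose double-bond partner C5 bears an isobutyl group; this group and O8 stand trans across the double bond. On the other side O8 is bonded to the methylene carbon C6, which is joined to the alkene carbon C3. The double-bond partner of C3 is C7, which bears a methyl group, and C6 and that methyl group stand cis. C4 and C3 each carry one hydrogen and no other substituent. Read along the chain, the atoms run C5, C4, O8, C6, C3, C7, so the two substituted alkene carbons C5 and C7 are the ends of a chain of six atoms. The structure on the right holds the same atoms in a new connection, and the change as drawn is the Claisen rearrangement of an allyl vinyl ether. C5-C7 forms and O8-C6 breaks in the same step. O8 is now the carbonyl oxygen of an aldehyde group at C4, and that group stands on C5. C6 has become the methylene end of a vinyl group, which is attached through C3 to C7. C5 and C7 are now neighbouring stereocentres: C5 bears the isobutyl group and the aldehyde group, and C7 bears the methyl group and the vinyl group. Neither side of the reaction as drawn contains a ring. At the saddle point the six reacting atoms form a ring with the shape of a boat.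

Energies are electronic, at B3LYP-D3(BJ)/def2-SVP; the barrier is counted from the minimum at the reactant end of the path; each number in a solvent rests on single points at the gas-phase geometries and is set against the gas phase; 0.5 kcal/mol or less counts as about the same. The calculation finds for this step a barrier of 31.1 kcal/mol in the gas phase. The step joins the two alkene carbons C5 and C7. With the conductor-like model, acetonitrile lowers the barrier by 1.7 kcal/mol; toluene lowers it by 0.9 kcal/mol. The aldehyde group of the product holds C4 and O8. With SMD, acetonitrile lowers the barrier by 1.0 kcal/mol; toluene lowers it by 0.4 kcal/mol: the second counts as about the same as in the gas phase. The two continuum models part most for acetonitrile: SMD gives a barrier 0.7 kcal/mol higher than the conductor-like model. Charges are IAO charges. The labelled atoms are the chain C5, C4, O8, C6, C3 and C7 as drawn, where C5-C7 forms, O8-C6 breaks, C4-O8 rises to a double bond, C6-C3 rises to a double bond, C5-C4 drops to a single bond and C3-C7 drops to a single bond. The labelled atoms bear 0.19 e more charge, whatever its sign, at the transition state than at the reactant end of the path. Take 100 steps computed alike whose labelled atoms bear over 0.10 e more charge, signs aside, at the transition state: acetonitrile in the conductor-like model lowers the barrier in 64 of them, leaves it about the same in 20 and raises it in 16; this step is among the 64 with the lower barrier; in SMD acetonitrile lowers this step's barrier.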